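One bond has to be made in `COc1cccc([C:5]#[N+:1][N-:2][C:4](OC)=[CH2:9])c1>>COc1cccc([C:5]2=[N:1][N:2]=[C:4](OC)[CH2:9]2)c1`: C5-C9 is the new bond, and the drawing marks no bond as broken. Can the rest of the structure stay as it was? It cannot. C4-C9 drops to a single bond and N2-C4 rises to a double bond. C5-N1 is drawn triple on the left and double on the right. The open chain carries a formal plus on N1 and a formal minus on N2, and the product carries neither. The drawn product holds a ring of five atoms.

The step drawn here, read from left to right, is a 1,5-electrocyclisation of an N-vinyl nitrile imine.

What has to be known before anyone quotes a barrier for this step? Which kind of energy is meant, and from which zero is it counted? How far does the number move when the kind of energy or the level of theory is changed?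

Unless something else is named, barriers are counted from the reactant at its lowest located minimum and given in electronic energy, in the gas phase, at ωB97M-V/def2-TZVP//B3LYP-D3(BJ)/def2-SVP. The saddle point of this step comes with a barrier of 12.1 kcal/mol at ωB97M-V/def2-TZVP//B3LYP-D3(BJ)/def2-SVP in the gas phase, in electronic energy, above the reactant at its lowest located minimum.

Does the zero-point energy matter? With it, the calculation has a barrier of 11.6 kcal/mol at ωB97M-V/def2-TZVP//B3LYP-D3(BJ)/def2-SVP in the gas phase, in electronic energy with zero-point energy, above the reactant at its lowest located minimum. Seen as a shift, going from electronic energy to electronic energy with zero-point energy at B3LYP-D3(BJ)/def2-SVP in the gas phase moves the barrier, counted from the reactant at its lowest located minimum, by 0.5 kcal/mol: the two values count as about the same.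

And the thermal terms? Next comes a barrier of 10.9 kcal/mol at ωB97M-V/def2-TZVP//B3LYP-D3(BJ)/def2-SVP in the gas phase, in enthalpy, above the reactant at its lowest located minimum. Seen as a shift, going from electronic energy to enthalpy at B3LYP-D3(BJ)/def2-SVP in the gas phase lowers the barrier, counted from the reactant at its lowest located minimum, by 1.2 kcal/mol.

What does the harmonic free energy say? The step carries a barrier of 12.9 kcal/mol at ωB97M-V/def2-TZVP//B3LYP-D3(BJ)/def2-SVP in the gas phase, in free energy (harmonic, 1 atm), above the reactant at its lowest located minimum. As a shift, going from electronic energy to free energy (harmonic, 1 atm) at B3LYP-D3(BJ)/def2-SVP in the gas phase moves the barrier, counted from the reactant at its lowest located minimum, by 0.8 kcal/mol: the two values count as about the same.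

The harmonic picture treats soft vibrations like any others, and that deserves a check. The treatment of low modes after Grimme gives each vibration an entropy between that of a harmonic oscillator and that of a free rotor, closer to the rotor the softer the vibration, and leaves zero-point energy and enthalpy harmonic. With that treatment the step has a barrier of 12.3 kcal/mol at ωB97M-V/def2-TZVP//B3LYP-D3(BJ)/def2-SVP in the gas phase, in free energy (low modes after Grimme, 1 atm), above the reactant at its lowest located minimum. As a shift, going from electronic energy to free energy (low modes after Grimme, 1 atm) at B3LYP-D3(BJ)/def2-SVP in the gas phase moves the barrier, counted from the reactant at its lowest located minimum, by 0.2 kcal/mol: the two values count as about the same.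

Does the standard state change anything? The change of standard state brings a barrier of 12.3 kcal/mol at ωB97M-V/def2-TZVP//B3LYP-D3(BJ)/def2-SVP in the gas phase, in free energy (low modes after Grimme, 1 M), above the reactant at its lowest located minimum. For the harmonic free energy, the same change brings a barrier of 12.9 kcal/mol at ωB97M-V/def2-TZVP//B3LYP-D3(BJ)/def2-SVP in the gas phase, in free energy (harmonic, 1 M), above the reactant at its lowest located minimum.

One question remains open: what do other levels of theory give on the same geometries? In the calculation, the barrier in electronic energy above the reactant at its lowest located minimum in the gas phase, always with the saddle point and the minima on both sides as optimised at B3LYP-D3(BJ)/def2-SVP, comes to 14.8 kcal/mol at B3LYP-D3(BJ)/def2-SVP, 14.2 kcal/mol at B3LYP/6-31G(d), 15.2 kcal/mol at M06-2X/6-31G(d), 15.3 kcal/mol at PBE0-D3(BJ)/def2-SVP and 12.1 kcal/mol at ωB97M-V/def2-TZVP. Taken one at a time, going from B3LYP-D3(BJ)/def2-SVP to B3LYP/6-31G(d)//B3LYP-D3(BJ)/def2-SVP, in electronic energy in the gas phase, moves the barrier, counted from the reactant at its lowest located minimum, by 0.6 kcal/mol: the two values count as about the same. Next, going from B3LYP-D3(BJ)/def2-SVP to M06-2X/6-31G(d)//B3LYP-D3(BJ)/def2-SVP, in electronic energy in the gas phase, moves the barrier, counted from the reactant at its lowest located minimum, by 0.4 kcal/mol: the two values count as about the same. Then, going from B3LYP-D3(BJ)/def2-SVP to PBE0-D3(BJ)/def2-SVP//B3LYP-D3(BJ)/def2-SVP, in electronic energy in the gas phase, moves the barrier, counted from the reactant at its lowest located minimum, by 0.5 kcal/mol: the two values count as about the same.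

Where does the step lead?

The step has a reaction energy of -46.3 kcal/mol at B3LYP-D3(BJ)/def2-SVP in the gas phase, in electronic energy, between the minima at the two ends of the path.

The same step has a reaction energy of -57.2 kcal/mol at ωB97M-V/def2-TZVP//B3LYP-D3(BJ)/def2-SVP in the gas phase, in electronic energy, between the minima at the two ends of the path.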